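Here is the step on the board, and we read it slowly: `COC(=O)[C:1](S(C)(=O)=O)=[N+:4]=[N-:2].c1cc([C:7]#[CH:8])ccn1>>COC(=O)[C@@:1]1(S(C)(=O)=O)[N:4]=[N:2][CH:8]=[C:7]1c1ccncc1`. Start with C1. It carries two groups besides its nitrogen, a methyl ester and a methylsulfonyl group, and it bears no hydrogen. Next to C1 stands N4, the central atom of the diazo unit, with a formal positive charge, and beyond N4 stands the terminal N2, with a formal negative charge. On the other molecule, `[CH:8]#[C:7]c1ccncc1`, a triple bond joins C7 and C8. C7 carries the pyridine ring, attached at the ring carbon opposite the ring nitrogen, and C8 is the terminal carbon with its one hydrogen.

As drawn, from left to right, this step is a 1,3-dipolar cycloaddition of a diazo compound to an alkyne.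

Now we compare the two sides. Two bonds form, C1-C7 and N2-C8, and the atoms C1, N4, N2, C8 and C7 make up a ring of five atoms in `COC(=O)[C@@:1]1(S(C)(=O)=O)[N:4]=[N:2][CH:8]=[C:7]1c1ccncc1`. C1-N4 drops to a single bond. C7-C8 is drawn triple on the left and double on the right. In the new ring, N4 and N2 are drawn with a double bond between them. C1 ends up with four single bonds, to the ester carbon, the sulfur, N4 and C7, and the formal charges of the diazo unit are gone from the drawing.

That much the drawings tell us, and the path between them belongs to the calculation. For the energies, energies are given in electronic energy at B3LYP-D3(BJ)/def2-SVP in the gas phase, unless something else is named, and a barrier is counted from the complex of the two partners. For the bonds, charges are IAO charges and bond orders are Wiberg bond orders in the IAO basis.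

The atoms to look at are the pairs C1 with C7 and N2 with C8. At 26% of the stretch of the path in which the bonds change the electronic energy at B3LYP-D3(BJ)/def2-SVP in the gas phase is 26.1 kcal/mol above the complex of the two partners, with C1-C7 at 2.42 Å (bond order 0.19), N2-C8 at 2.15 Å (0.28).

Where does the transition state lie? The transition state lies at 33% of the stretch of the path in which the bonds change. Is it early or late? Judged by how far the bond changes have come, the transition state is early. How high is this saddle point? The calculation gives a barrier in electronic energy above the complex of the two partners at B3LYP-D3(BJ)/def2-SVP in the gas phase that comes to 27.0 kcal/mol, and beside it stands a barrier in electronic energy above the complex of the two partners at ωB97M-V/def2-TZVP//B3LYP-D3(BJ)/def2-SVP in the gas phase that comes to 30.2 kcal/mol. The path runs in one stage.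

We go on to the other side of the transition state and return to the same two pairs, C1 with C7 and N2 with C8. At 96% of the stretch of the path in which the bonds change the electronic energy at B3LYP-D3(BJ)/def2-SVP in the gas phase is 21.6 kcal/mol below the complex of the two partners, with C1-C7 at 1.57 Å (bond order 0.95), N2-C8 at 1.45 Å (1.08).

At 96% of that stretch the path is not yet at its end: the energy there lies 16.6 kcal/mol above the minimum at the product end of the path. The step as a whole carries a -38.2 kcal/mol reaction energy in electronic energy between the minima at the two ends of the path at B3LYP-D3(BJ)/def2-SVP in the gas phase.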